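`CS(=O)(=O)[C:3]([CH:6]=[CH2:2])=[CH2:7].N#C[C:8]#[C:5]C#N>>CS(=O)(=O)[C:3]1=[CH:6][CH2:2][C:8](C#N)=[C:5](C#N)[CH2:7]1`

`C1CC1[C:3]([CH:6]=[CH2:2])=[CH2:7].N#C[C:8]#[C:5]C#N>>N#C[C:8]1=[C:5](C#N)[CH2:7][C:3](C2CC2)=[CH:6][CH2:2]1`

The two reactions drawn here belong to one class: read from left to right, each is a Diels-Alder reaction with an alkyne as the dienophile.

The methylsulfonyl member and the cyclopropyl member share the same alkyne and the same four-carbon diene frame. The alkyne is a two-carbon unit, C8-C5, with a cyano group on each of its carbons. The diene is a chain of C2, C6, C3 and C7, with double bonds at C2-C6 and C3-C7, and C2 and C7 are its two methylene ends. In both reactions two bonds form: C2-C8 and C7-C5. No bond breaks. C2-C6 and C3-C7 each drop to a single bond, C6-C3 rises to a double bond, and C8-C5 drops from a triple to a double bond. The one change between the members is the group on C3. The methylsulfonyl member has a sulfur there, bearing two oxygens and a methyl; the cyclopropyl member has a three-membered carbon ring, joined through one of its carbons. C3 forms no new bond to the alkyne, and it stands next to C7, which does. Each product is a six-membered carbon ring with double bonds at C6-C3 and C8-C5, methylene groups at C2 and C7, cyano groups on C8 and C5, and the varied group on C3.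

The level and the medium stay the same throughout: B3LYP-D3(BJ)/def2-SVP, in the gas phase; both kinds of energy rest on the geometries computed at B3LYP-D3(BJ)/def2-SVP, and the harmonic frequencies are computed there too; gaps of 1.0 kcal/mol or less are left uncalled; the two barriers have the same kind of zero: the separated molecules; for the free energies every molecule counts as an ideal gas at 1 atm and 298.15 K; the free energy, unlike the electronic energy, counts that two separate molecules give up free motion to reach one saddle point.

The methylsulfonyl member comes to a barrier of 11.7 kcal/mol in electronic energy, the cyclopropyl member to one of 8.8 kcal/mol: the cyclopropyl member has the lower barrier, by 2.9 kcal/mol.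

The barriers in free energy are 23.0 kcal/mol for the methylsulfonyl member and 20.5 kcal/mol for the cyclopropyl member: the two lie 2.5 kcal/mol apart, and the cyclopropyl member has the lower barrier.

Between electronic energy and free energy the two barriers move by +11.3 kcal/mol (the methylsulfonyl member) and +11.7 kcal/mol (the cyclopropyl member); the gap between the two, counted as the cyclopropyl member's barrier less the methylsulfonyl member's, changes from -2.9 kcal/mol to -2.5 kcal/mol, by 0.4 kcal/mol.

Among 97 counted pairs that 133 reactions of the class form, 12.4 kcal/mol is the median size of a barrier's move and 0.3 kcal/mol that of a gap's; eight of ten gaps move by 0.7 kcal/mol or less; where the gap is called in electronic energy, in 62 pairs, the order holds in free energy in 57, turns in none and is too close to call in 5; this pair is one of those counted.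

With a further pair of the class in view, the gap in electronic energy stands for the gap in free energy, give or take 0.7 kcal/mol in eight cases of ten; the barriers themselves move at least twice as far: 12.4 kcal/mol in the median against 0.3 kcal/mol; the 0.7 kcal/mol comes from the spread of the gaps' moves and says nothing of the error of the harmonic treatment.

This pair's own move of the gap, 0.4 kcal/mol, lies within the 0.7 kcal/mol that covers eight cases of ten; the pair's order holds: the cyclopropyl member has the lower barrier in electronic energy and in free energy.

How often such an estimate holds was counted on some computed cases of the class; for further cases it may hold less often.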